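Reading `FC(F)(F)[C:9]#[N+:1][O-:7].CC[C:3](C(F)F)=[O:5]>>CC[C@@:3]1(C(F)F)[O:7][N:1]=[C:9](C(F)(F)F)[O:5]1` from the left, a trifluoromethyl group sits on C9 of the nitrile oxide. C9 is triple-bonded to N1, which bears a formal plus charge and carries O7 with a formal minus charge. In the ketone, the carbonyl carbon C3 bears an ethyl group and a difluoromethyl group, and O5 is the carbonyl oxygen.

As drawn, from left to right, this step is a 1,3-dipolar cycloaddition of a nitrile oxide to a carbonyl group.

Two bonds form: C9-O5 joins the carbon end of the nitrile oxide to the carbonyl oxygen, and O7-C3 joins its oxygen end to the carbonyl carbon. C9-N1, triple on the left, is drawn double on the right. O5-C3 drops to a single bond. At the transition state the reacting atoms C9, N1, O7, C3 and O5 form a ring of five atoms. The product is a neutral ring with no formal charges. In it, C3 bears the ethyl group, the difluoromethyl group and the ring oxygens O5 and O7, and is a stereocentre as drawn, while C9 bears the trifluoromethyl group, O5 and a double bond to N1.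

In this class two molecules meet at the saddle point; level, geometries and harmonic frequencies: B3LYP-D3(BJ)/def2-SVP; ideal gases, 298.15 K, 1 atm each; barriers count from the separated molecules. A Gibbs free energy of activation adds to the electronic barrier the changes in zero-point energy, thermal enthalpy and, times minus the temperature, entropy. This step's correction, +14.5 kcal/mol, is the barrier in free energy, 25.0 kcal/mol, less the electronic barrier, 10.5 kcal/mol. The entropy term alone comes to +14.4 kcal/mol: at the saddle point two molecules move as one unit, and free motion has turned into vibration. Counted over 74 of the class's steps, the correction has a median of +13.8 kcal/mol; the middle four fifths reach from +12.7 kcal/mol to +14.8 kcal/mol; the step told here lies inside that range. The class's lesson for a further step: electronic barrier plus 13.8 kcal/mol for the barrier in free energy; a margin of 1.1 kcal/mol covered at least four in five counted steps. Checked on this step itself: 24.3 kcal/mol from the rule, 25.0 kcal/mol from the calculation, a distance of 0.7 kcal/mol, inside the margin.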